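`c1coc([C:2]2([N+:3](=[O:6])[O-:5])CCCCC[CH2:8]2)c1>>[O:6]=[N:3][OH:5].c1coc([C:2]2=[CH:8]CCCCC2)c1`

`COC[C:2]1([N+:3](=[O:6])[O-:5])CCCCC[CH2:8]1>>COC[C:2]1=[CH:8]CCCCC1.[N:3](=[O:6])[OH:5]`

The two reactions drawn here belong to one class: read from left to right, each is a five-centre loss of nitrous acid from a nitroalkane.

What stays the same in both: the reactant is a nitrocycloheptane, a seven-membered carbon ring with a nitro group on one ring carbon, and that ring carbon carries a second substituent as well, so it bears no hydrogen. That carbon is C2 and the nitro nitrogen is N3. As drawn, N3 has a formal plus charge, O5 has a formal minus charge, and O6 is doubly bonded to N3. C8 is a ring methylene bonded to C2, and H8 is one of its hydrogens. Reading along the bonds of the reactant, H8, C8, C2, N3 and O5 make a chain, and the new bond H8-O5 joins its ends. In both reactions H8-O5 forms, H8-C8 breaks and C2-N3 breaks. C8-C2 rises to a double bond.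

The one changed group sits directly on C2, an atom that loses a bond and also ends up in the double bond. The 2-furyl member has a furan ring there, attached through the furan carbon next to the furan oxygen. The methoxymethyl member has a methylene there, and that methylene carries a methoxy group. Each reaction gives two products: nitrous acid, which holds N3, O5, O6 and H8, and a cycloheptene that keeps the changed group on C2.

The two barriers have the same kind of zero: the reactant at its lowest located minimum; both levels use one set of geometries, optimised at B3LYP-D3(BJ)/def2-SVP; the kind of energy and the medium stay the same throughout: electronic energy, in the gas phase; at 1.0 kcal/mol or less a gap counts as too close to call.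

At B3LYP-D3(BJ)/def2-SVP, the 2-furyl member has a barrier of 32.2 kcal/mol and the methoxymethyl member one of 44.4 kcal/mol; between the two lies a gap of 12.2 kcal/mol, the 2-furyl member being the lower.

The 2-furyl member comes to a barrier of 29.8 kcal/mol at B3LYP-D3(BJ)/def2-TZVP, the methoxymethyl member to one of 42.5 kcal/mol; between the two lies a gap of 12.7 kcal/mol, the 2-furyl member being the lower.

Set against B3LYP-D3(BJ)/def2-SVP, B3LYP-D3(BJ)/def2-TZVP moves the 2-furyl member's barrier by -2.4 kcal/mol and the methoxymethyl member's by -1.9 kcal/mol; the gap between the two, counted as the methoxymethyl member's barrier less the 2-furyl member's, changes from +12.2 kcal/mol to +12.7 kcal/mol, by 0.5 kcal/mol.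

For the 88 pairs counted in this class, which 93 reactions make up, a gap moves by 0.4 kcal/mol in the median where a barrier moves by 1.6 kcal/mol (sizes alone), and by 0.6 kcal/mol or less in eight pairs of ten; taken over the 46 pairs whose gap is called at B3LYP-D3(BJ)/def2-SVP: the same order at B3LYP-D3(BJ)/def2-TZVP in 40, the other order in none, too close to call in 6; this pair is one of those counted.

With a further pair of the class in view, the gap at B3LYP-D3(BJ)/def2-TZVP is estimated as the gap at B3LYP-D3(BJ)/def2-SVP, plus or minus 0.6 kcal/mol in eight cases of ten; against a gap's 0.4 kcal/mol, a barrier's own median move is 1.6 kcal/mol: twice as much or more; none of these numbers says how accurate either level is.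

The gap of this pair moves by 0.5 kcal/mol, which lies within the 0.6 kcal/mol that covers eight cases of ten; and the order stands: the lower barrier is the 2-furyl member's at B3LYP-D3(BJ)/def2-SVP and at B3LYP-D3(BJ)/def2-TZVP.

How often such an estimate holds was counted on some computed cases of the class; for further cases it may hold less often.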